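The path starts at its reactant end, where the six-membered ring is still whole and each of its bonds stands as drawn. The step as drawn is `C[C@H:9]1[CH:4]=[C:7](c2ccc(C(F)(F)F)cc2)[CH2:6][C:5](=O)[O:8]1>>C/[CH:9]=[CH:4]/[C:7](c1ccc(C(F)(F)F)cc1)=[CH2:6].O=[C:5]=[O:8]`.

As drawn, from left to right, this step is a retro-hetero-Diels-Alder loss of carbon dioxide from a 3,6-dihydro-2-pyranone to a diene.

A walk round the ring of the reactant passes six atoms: C9, C4, C7, C6, C5 and O8, and O8 closes back onto C9. C9 is a stereocentre and carries a methyl group and one hydrogen. It is bonded to the ring oxygen O8 on one side and to the alkene carbon C4 on the other. C4 bears one hydrogen and is joined to C7 by the double bond of the ring. C7 bears a phenyl ring, and that phenyl ring carries a trifluoromethyl group para to C7. C6 is a methylene group between C7 and C5. C5 is the carbonyl carbon of the ester group in the ring: it holds a doubly bonded oxygen outside the ring, and it holds the ring oxygen O8.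

Two bonds break in this step, C6-C5 and C9-O8, and the ring opens into two separate molecules. The three atoms C5, O8 and the doubly bonded oxygen become carbon dioxide, and O8-C5 rises to a double bond. The four carbons C9, C4, C7 and C6 become the chain of the diene. Within that chain, C6-C7 rises to a double bond, C4-C9 rises to a double bond, and C7-C4 drops to a single bond. C9 is a stereocentre in the reactant and an alkene carbon in the diene, and the new double bond is drawn with the methyl group and C7 trans to each other. On the four carbons of the chain, the groups other than hydrogen are the methyl group on C9 and the substituted phenyl ring on C7, while C4 carries one hydrogen and C6 carries two.

How far a bond has come means the share that it has made of its change in Wiberg bond order between the path's two ends; energies are electronic, at B3LYP-D3(BJ)/def2-SVP, in the gas phase, counted from the minimum at the reactant end of the path. This step's barrier is 32.0 kcal/mol and its reaction energy -0.1 kcal/mol. At the saddle point C6-C5 measures 1.70 Å (bond order 0.69) and C9-O8 measures 2.25 Å (bond order 0.24). There the two breaking bonds have come 51% of their way on the mean; in its class, 409 steps computed alike, the median is 53% and eight of ten lie between 50% and 56%: this step lies at the lower edge of that span, within a point of its end. These steps split at their median reaction energy, -0.4 kcal/mol: the half with the lower reaction energies has its saddle points at a median of 53%, the other half at 54%: within a point of each other: in this class the two halves do not part; this step is of the half with the higher reaction energies. Three classes, computed alike and ordered by their median reaction energies, each with that median and, behind it, the median of how far the bonds have come at its saddle points: 67 steps of the kind a diimide reduction of an alkyne: -89.5 kcal/mol, 15%; 657 steps of the kind a 1,3-dipolar cycloaddition of a diazo compound to an alkene: -23.3 kcal/mol, 34%; this step's own class, 409 steps: -0.4 kcal/mol, 53%. In 0 of every 100 steps of this step's class the bond that stands in C6-C5's place is further along at the saddle point than the one in C9-O8's, in 100 the other way round; in 0 the two are level or no call can be made; in this step C9-O8 is the further along. Eight of ten or more of the steps of this step's class keep within 3 points of its median; allow for as much on a next step of the class. At the more reliable ωB97M-V/def2-TZVP the median reaction energy for the 1,3-dipolar cycloaddition of a diazo compound to an alkene would be about -31 kcal/mol in place of -23.3 kcal/mol.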